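Which bonds have to be made and broken in `CC(=O)N1[CH2:9][CH:7]=[C:6](O[Si](C)(C)C)[CH2:3]1>>CC(=O)n1[cH:9][cH:7][c:6](O[Si](C)(C)C)[cH:3]1.[H][H]`? Read the labels and you have them: H9-C9 breaks, C3-H3 breaks, and H9-H3 forms, so the two hydrogens leave as one molecule. Where do those atoms stand? Count the ring on the left: the nitrogen, C9, C7, C6 and C3, five atoms. C9 and C3 are both bonded to the ring nitrogen, which also carries the acetyl group, and C6 carries the trimethylsilyloxy group. On the right the same five atoms form a ring with one hydrogen each on C9, C7 and C3. In that ring, C9-C7 and C6-C3 gain double-bond character, and C7-C6 drops to a single bond. The step drawn here, read from left to right, is a loss of dihydrogen from a five-membered ring (a 1,4-elimination across the ring).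

How high is the saddle point of this step? And how far does that number differ from one level to another? The saddle point and the minima on both sides were optimised at B3LYP-D3(BJ)/def2-SVP, and every other level enters as a single point on those structures. The setting, unless another is named: electronic energy, B3LYP-D3(BJ)/def2-SVP, the gas phase, with a barrier measured from the reactant at its lowest located minimum.

Take the shifts first, one level at a time. What happens at B3LYP/6-31G(d)? Going from B3LYP-D3(BJ)/def2-SVP to B3LYP/6-31G(d)//B3LYP-D3(BJ)/def2-SVP, in electronic energy in the gas phase, raises the barrier, counted from the reactant at its lowest located minimum, by 4.7 kcal/mol. Now you turn to B3LYP-D3(BJ)/def2-TZVP. Going from B3LYP-D3(BJ)/def2-SVP to B3LYP-D3(BJ)/def2-TZVP//B3LYP-D3(BJ)/def2-SVP, in electronic energy in the gas phase, moves the barrier, counted from the reactant at its lowest located minimum, by 0.9 kcal/mol: the two values count as about the same. And at ωB97M-V/def2-TZVP? Going from B3LYP-D3(BJ)/def2-SVP to ωB97M-V/def2-TZVP//B3LYP-D3(BJ)/def2-SVP, in electronic energy in the gas phase, raises the barrier, counted from the reactant at its lowest located minimum, by 3.1 kcal/mol. One level remains, ωB97X-D/def2-TZVP. Going from B3LYP-D3(BJ)/def2-SVP to ωB97X-D/def2-TZVP//B3LYP-D3(BJ)/def2-SVP, in electronic energy in the gas phase, raises the barrier, counted from the reactant at its lowest located minimum, by 4.8 kcal/mol.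

Now the barriers themselves, in that same order, with the geometry's own level in front. With the saddle point and the minima on both sides kept as optimised at B3LYP-D3(BJ)/def2-SVP, the barrier in electronic energy above the reactant at its lowest located minimum in the gas phase comes to 59.6 kcal/mol at B3LYP-D3(BJ)/def2-SVP, 64.3 kcal/mol at B3LYP/6-31G(d), 60.5 kcal/mol at B3LYP-D3(BJ)/def2-TZVP, 62.7 kcal/mol at ωB97M-V/def2-TZVP and 64.4 kcal/mol at ωB97X-D/def2-TZVP.

What about the two sides of the step, taken as separate molecules? The geometry's own level carries a 19.7 kcal/mol reaction energy between the separate, relaxed molecules of the two sides, in electronic energy at B3LYP-D3(BJ)/def2-SVP in the gas phase. Next you have a 19.3 kcal/mol reaction energy between the separate, relaxed molecules of the two sides, in electronic energy at B3LYP/6-31G(d)//B3LYP-D3(BJ)/def2-SVP in the gas phase. Then comes an 18.4 kcal/mol reaction energy between the separate, relaxed molecules of the two sides, in electronic energy at B3LYP-D3(BJ)/def2-TZVP//B3LYP-D3(BJ)/def2-SVP in the gas phase. The series goes on with a 21.3 kcal/mol reaction energy between the separate, relaxed molecules of the two sides, in electronic energy at ωB97M-V/def2-TZVP//B3LYP-D3(BJ)/def2-SVP in the gas phase. It closes with a 22.3 kcal/mol reaction energy between the separate, relaxed molecules of the two sides, in electronic energy at ωB97X-D/def2-TZVP//B3LYP-D3(BJ)/def2-SVP in the gas phase.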